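`COC(=O)[c:3]1o[cH:5][cH:1][cH:4]1.C1CC([CH:8]=[O:7])C1`

The ester group sits on C3. C3 is a furan ring carbon bonded to the ring oxygen. C5 is the other carbon next to that oxygen, and it bears only hydrogen. C4 and C1 lie between them. In the other molecule, the aldehyde carbon C8 carries the cyclobutyl group and is double-bonded to O7.

I write the step out: `COC(=O)[c:3]1o[cH:5][cH:1][cH:4]1.C1CC([CH:8]=[O:7])C1>>COC(=O)[C@@:3]12O[C@@H:5]([CH:1]=[CH:4]1)[O:7][C@H:8]2C1CCC1`. As drawn, from left to right, this step is a hetero-Diels-Alder reaction of a diene with a heterodienophile.

Two bonds form: C3-C8 and C5-O7. C8-O7 drops to a single bond. C3-C4 and C1-C5 each drop to a single bond, and C4-C1 gains double-bond character.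

How high should the climb be? The forecaster judged the aldehyde carbon-oxygen double bond a poor dienophile. It reasoned that the furan would be a reluctant diene. The forecaster argued that the ester on C3 would give the diene the wrong polarity for an electrophilic carbonyl. It expected the new quaternary centre at C3 to add to the barrier.

And the balance of the step? The forecaster reasoned that two sigma bonds would replace two pi bonds. It thought that one new carbon-oxygen bond would be weak and that the furan ring would give up its stabilisation. It concluded that electronic energy should still favour the adduct over the separated molecules.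

I need an energy now: what follows is electronic energy at ωB97M-V/def2-TZVP on geometries from B3LYP-D3(BJ)/def2-SVP in the gas phase, with each barrier counted from the separated molecules, wherever nothing else is named. The calculation gives a 24.0 kcal/mol barrier at ωB97M-V/def2-TZVP//B3LYP-D3(BJ)/def2-SVP in the gas phase, in electronic energy, above the separated molecules. The blind forecast of 31.0 kcal/mol for the barrier in electronic energy above the separated molecules at ωB97M-V/def2-TZVP//B3LYP-D3(BJ)/def2-SVP in the gas phase lies 7.0 kcal/mol over the calculated value.

I go through the kinds of energy one at a time. With zero-point energy in, I read a 25.6 kcal/mol barrier at ωB97M-V/def2-TZVP//B3LYP-D3(BJ)/def2-SVP in the gas phase, in electronic energy with zero-point energy, above the separated molecules. Enthalpy brings a 24.8 kcal/mol barrier at ωB97M-V/def2-TZVP//B3LYP-D3(BJ)/def2-SVP in the gas phase, in enthalpy, above the separated molecules.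

The free energy of activation is the free energy of the saddle point minus that of the separated molecules in a stated standard state. I now have a 39.7 kcal/mol barrier at ωB97M-V/def2-TZVP//B3LYP-D3(BJ)/def2-SVP in the gas phase, in free energy (harmonic, 1 atm), above the separated molecules. Treating the low modes gives a 40.1 kcal/mol barrier at ωB97M-V/def2-TZVP//B3LYP-D3(BJ)/def2-SVP in the gas phase, in free energy (low modes after Grimme, 1 atm), above the separated molecules. The standard state comes next, and I write a 37.8 kcal/mol barrier at ωB97M-V/def2-TZVP//B3LYP-D3(BJ)/def2-SVP in the gas phase, in free energy (harmonic, 1 M), above the separated molecules. With both changes in place, I get a 38.2 kcal/mol barrier at ωB97M-V/def2-TZVP//B3LYP-D3(BJ)/def2-SVP in the gas phase, in free energy (low modes after Grimme, 1 M), above the separated molecules.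

Now I keep the geometries and change the level: one set of structures, the saddle point and the minima on both sides as optimised at B3LYP-D3(BJ)/def2-SVP, gives a barrier in electronic energy above the separated molecules in the gas phase of 23.8 kcal/mol at B3LYP-D3(BJ)/def2-SVP, 21.6 kcal/mol at M06-2X/6-31G(d), 19.6 kcal/mol at PBE0-D3(BJ)/def2-SVP, 23.9 kcal/mol at ωB97X-D/def2-SVP and 24.0 kcal/mol at ωB97M-V/def2-TZVP. I take each against the geometry's own level. With B3LYP-D3(BJ)/def2-SVP as the reference, M06-2X/6-31G(d)//B3LYP-D3(BJ)/def2-SVP gives a barrier, counted from the separated molecules, that is 2.2 kcal/mol lower, in electronic energy in the gas phase. With B3LYP-D3(BJ)/def2-SVP as the reference, PBE0-D3(BJ)/def2-SVP//B3LYP-D3(BJ)/def2-SVP gives a barrier, counted from the separated molecules, that is 4.2 kcal/mol lower, in electronic energy in the gas phase. With B3LYP-D3(BJ)/def2-SVP as the reference, ωB97X-D/def2-SVP//B3LYP-D3(BJ)/def2-SVP moves the barrier, counted from the separated molecules, by no more than 0.1 kcal/mol, in electronic energy in the gas phase: the two values count as about the same.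

Where does the step lead? I write down a 4.1 kcal/mol reaction energy at ωB97M-V/def2-TZVP//B3LYP-D3(BJ)/def2-SVP in the gas phase, in electronic energy, between the separate, relaxed molecules of the two sides. The blind forecast of -4.0 kcal/mol for the reaction energy in electronic energy between the separate, relaxed molecules of the two sides at ωB97M-V/def2-TZVP//B3LYP-D3(BJ)/def2-SVP in the gas phase lies 8.1 kcal/mol under the calculated value. The path has a 9.5 kcal/mol reaction energy at ωB97M-V/def2-TZVP//B3LYP-D3(BJ)/def2-SVP in the gas phase, in electronic energy, between the minima at the two ends of the path. I also note a 17.3 kcal/mol reaction energy at B3LYP-D3(BJ)/def2-SVP in the gas phase, in electronic energy, between the minima at the two ends of the path.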